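Trust only the drawing at the outset, and the drawing is this: `C/[C:1]([CH3:7])=[CH:3]/[CH:8]=[N:5]/c1cc(F)cc(F)c1>>C[C:1](=[CH2:7])/[CH:3]=[CH:8]\[NH:5]c1cc(F)cc(F)c1`. C1 carries two methyl groups, and one of them is C7, which holds H7. C1 is double-bonded to C3, C3 is joined to C8, and C8 is double-bonded to N5. C3 and C8 each hold one hydrogen, and N5 carries a phenyl ring with fluorine on two of its ring carbons. On the right of the arrow the former H7 sits on N5. So H7-N5 forms and H7-C7 breaks, while C7-C1 rises to a double bond, C1-C3 drops to a single bond, C3-C8 rises to a double bond and C8-N5 drops to a single bond.

As drawn, from left to right, this step is a [1,5] sigmatropic shift of hydrogen from a methyl group, cis to the imine carbon and facing the lone pair of nitrogen, to the nitrogen of a 1-azadiene, giving a dienamine.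

The forecaster reasoned that H7 would cross from C7 to N5 in a single cyclic transition state with no intermediate, so the path should run in one stage. The forecaster argued that a hydrogen moving from carbon to the more electronegative nitrogen should let the break of H7-C7 run ahead of the formation of H7-N5. The forecaster judged that a step close to thermoneutral should place the transition state central. The forecaster assumed that the barrier should be comparable to that of an all-carbon chain or slightly lower with nitrogen receiving the hydrogen.

Now the calculation. Unless something else is named, barriers are counted from the minimum at the reactant end of the path and given in electronic energy, in the gas phase, at B3LYP-D3(BJ)/def2-SVP. The charges are IAO charges and the bond orders are of Wiberg's kind, in the IAO basis.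

Where does H7 stand between C7 and N5 near the start of the stretch? 4% of the way along the stretch of the path in which the bonds change, the electronic energy at B3LYP-D3(BJ)/def2-SVP in the gas phase lies 9.7 kcal/mol above the minimum at the reactant end of the path; H7-N5 measures 1.93 Å (bond order 0.05), H7-C7 measures 1.10 Å (0.88).

Does the passage of H7 break into separate stages? The blind forecast that the path would run in one stage holds: along the path the bonds change in one stage.

Where along the stretch does the transition state stand? The transition state lies at 44% of the stretch of the path in which the bonds change. How far have H7-N5 and H7-C7 come there? The blind forecast that the transition state would be central holds: early or late is judged here by the bond orders: on average the two forming and breaking bonds have come 51% of their way at the transition state (early under 40%, late over 60%), which makes it central; the place on the way, in per cent of the stretch, is a second measure. And does either of the two run ahead at that point? At the transition state, H7-C7 and H7-N5 are about equally far along. What of the two bonds over the whole stretch? H7-C7 has made half of its change by 43% of the stretch of the path in which the bonds change, and H7-N5 has made half of its change by 44% of that stretch. On the sequence of H7-C7 and H7-N5, the blind forecast that H7-C7 would change before H7-N5 along the path stays open: the calculation does not settle it.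

How tall is the climb to that transition state? The calculation gives a 29.0 kcal/mol barrier at ωB97M-V/def2-TZVP//B3LYP-D3(BJ)/def2-SVP in the gas phase, in electronic energy, above the minimum at the reactant end of the path. The path's own profile has a 25.1 kcal/mol barrier at B3LYP-D3(BJ)/def2-SVP in the gas phase, in electronic energy, above the minimum at the reactant end of the path. The blind forecast of 32.0 kcal/mol for the barrier in electronic energy above the minimum at the reactant end of the path at B3LYP-D3(BJ)/def2-SVP in the gas phase turned out 6.9 kcal/mol too high.

Past the transition state, how firmly does H7 sit on N5, and what remains of H7-C7? 75% of the way along the stretch of the path in which the bonds change, the electronic energy at B3LYP-D3(BJ)/def2-SVP in the gas phase lies 12.8 kcal/mol above the minimum at the reactant end of the path; H7-N5 measures 1.03 Å (bond order 0.79), H7-C7 measures 1.80 Å (0.09). The point at 75% of that stretch is not the path's end: its energy stands 11.6 kcal/mol above the minimum at the product end of the path. The step has a reaction energy of 1.2 kcal/mol at B3LYP-D3(BJ)/def2-SVP in the gas phase, in electronic energy, between the minima at the two ends of the path.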